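In the reactant `C[SiH:2](C)[O:1]/[CH:8]=[CH:4]\[CH:9]=[N:6]\c1ccoc1`, O1 carries a dimethylsilyl group: Si2 bears two methyl groups and one hydrogen. N6, at the other end of the chain, carries a furan ring, attached through a ring carbon beta to the ring oxygen. The product as drawn is `C[SiH:2](C)[N:6](c1ccoc1)/[CH:9]=[CH:4]\[CH:8]=[O:1]`. As drawn, from left to right, this step is a 1,5-shift of a silyl group from oxygen to nitrogen. The chain between the two heteroatoms runs O1, C8, C4, C9, N6, and each of its three carbons bears one hydrogen. C8-C4 and N6-C9 are drawn as double bonds, with C9-C4 single between them, and C8-O1 is single. N6 has two neighbours, C9 and the furan carbon. Neither molecule carries a formal charge. In the step, N6-Si2 forms and O1-Si2 breaks. Within the chain, C9-C4 rises to a double bond and C8-O1 rises to a double bond, while N6-C9 drops to a single bond and C4-C8 drops to a single bond. What is new in the product: N6 now bears Si2, C9 and the furan ring, and O1, free of silicon, is the oxygen of an aldehyde group at C8. Counted from the reactant at its lowest located minimum: electronic energies, gas phase, geometries from B3LYP-D3(BJ)/def2-SVP throughout. From B3LYP/def2-SVP to B3LYP-D3(BJ)/def2-SVP this step's barrier goes from 8.3 kcal/mol to 6.8 kcal/mol: by -1.5 kcal/mol. Computed alike, 38 steps of its class show a median move of -1.7 kcal/mol; eight of ten moves range from -4.1 kcal/mol to -1.0 kcal/mol: this step lies inside that span. Here the allowance outweighs the class's median move, -1.7 kcal/mol; for a next step computed alike expect the barrier at B3LYP-D3(BJ)/def2-SVP within 2.4 kcal/mol of its barrier at B3LYP/def2-SVP plus the class's median: no fewer than eight of ten counted steps lay within the allowance. If nothing is added, this step's barrier at B3LYP/def2-SVP is 1.5 kcal/mol off the one at B3LYP-D3(BJ)/def2-SVP; the sum with the median is 6.6 kcal/mol, 0.2 kcal/mol the distance left: within the allowance. This step is one of the 38 steps counted.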